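`CC(C)O[C:6]1=[C:5](C)[CH2:4][S@:9](=O)[O:2][CH2:1]1`

The bonds of this step change around a ring of the drawn molecule, and that ring runs C1, O2, S9, C4, C5, C6 and back to C1. The reaction as drawn is `CC(C)O[C:6]1=[C:5](C)[CH2:4][S@:9](=O)[O:2][CH2:1]1>>CC(C)O[C:6]([C:5](C)=[CH2:4])=[CH2:1].O=[S:9]=[O:2]`. S9 carries a further oxygen outside the ring, C6 carries the isopropoxy group, C5 carries a methyl group, and C5 and C6 are joined by the double bond of the ring. As drawn, from left to right, this step is a retro-hetero-Diels-Alder loss of sulfur dioxide from a sultine to a diene.

Which bonds have to change on the way across? C4-S9 breaks and C1-O2 breaks. C4-C5 rises to a double bond, C6-C1 rises to a double bond, and C5-C6 drops to a single bond. O2-S9 gains double-bond character. What leaves is sulfur dioxide, and what stays is the diene `C=C(C)C(=C)OC(C)C`. At the saddle point the reacting atoms form a ring of six atoms, endo in shape.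

Where do the structures come from? The saddle point and the minima on both sides were optimised at B3LYP-D3(BJ)/def2-SVP in the gas phase. Every other level named below is a single point on those structures. How high is the barrier for this one saddle point, and how far does the number differ from level to level? Here the level is B3LYP-D3(BJ)/def2-SVP in the gas phase, energies are told in electronic energy and a barrier is measured from the reactant at its lowest located minimum, save where something else is named.

One level stands closest in name to the geometry's own. What is the shift there? From B3LYP-D3(BJ)/def2-SVP to B3LYP/def2-SVP//B3LYP-D3(BJ)/def2-SVP the barrier, counted from the reactant at its lowest located minimum, moves by 0.6 kcal/mol: the two values count as about the same; both barriers are in electronic energy in the gas phase.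

The next level keeps the name of the functional and takes another basis set. What is the shift this time? From B3LYP-D3(BJ)/def2-SVP to B3LYP-D3(BJ)/def2-TZVP//B3LYP-D3(BJ)/def2-SVP the barrier, counted from the reactant at its lowest located minimum, falls by 3.3 kcal/mol; both barriers are in electronic energy in the gas phase.

Now a different functional on that same basis set. Which way does this shift go? From B3LYP-D3(BJ)/def2-SVP to M06-2X/def2-TZVP//B3LYP-D3(BJ)/def2-SVP the barrier, counted from the reactant at its lowest located minimum, rises by 5.1 kcal/mol; both barriers are in electronic energy in the gas phase.

A further functional stands on that basis set as well. How large is its shift? From B3LYP-D3(BJ)/def2-SVP to ωB97M-V/def2-TZVP//B3LYP-D3(BJ)/def2-SVP the barrier, counted from the reactant at its lowest located minimum, rises by 4.9 kcal/mol; both barriers are in electronic energy in the gas phase.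

The last level returns to the basis set of the geometry's own level, with yet another functional. What is its shift? From B3LYP-D3(BJ)/def2-SVP to ωB97X-D/def2-SVP//B3LYP-D3(BJ)/def2-SVP the barrier, counted from the reactant at its lowest located minimum, rises by 7.7 kcal/mol; both barriers are in electronic energy in the gas phase.

What are the barriers themselves, in the same order of levels? Keeping the structures of the saddle point and of the minima on both sides as B3LYP-D3(BJ)/def2-SVP gave them, the barrier in electronic energy above the reactant at its lowest located minimum in the gas phase is 17.6 kcal/mol at B3LYP-D3(BJ)/def2-SVP, 18.2 kcal/mol at B3LYP/def2-SVP, 14.3 kcal/mol at B3LYP-D3(BJ)/def2-TZVP, 22.7 kcal/mol at M06-2X/def2-TZVP, 22.5 kcal/mol at ωB97M-V/def2-TZVP and 25.3 kcal/mol at ωB97X-D/def2-SVP.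

What energy belongs to the whole step, with the diene and sulfur dioxide relaxed apart? In the calculation the series opens with a reaction energy of 13.4 kcal/mol in electronic energy between the separate, relaxed molecules of the two sides at B3LYP-D3(BJ)/def2-SVP in the gas phase. Next stands a reaction energy of 5.1 kcal/mol in electronic energy between the separate, relaxed molecules of the two sides at B3LYP/def2-SVP//B3LYP-D3(BJ)/def2-SVP in the gas phase. Then comes a reaction energy of 2.4 kcal/mol in electronic energy between the separate, relaxed molecules of the two sides at B3LYP-D3(BJ)/def2-TZVP//B3LYP-D3(BJ)/def2-SVP in the gas phase. The fourth value is a reaction energy of 7.4 kcal/mol in electronic energy between the separate, relaxed molecules of the two sides at M06-2X/def2-TZVP//B3LYP-D3(BJ)/def2-SVP in the gas phase. After it stands a reaction energy of 5.6 kcal/mol in electronic energy between the separate, relaxed molecules of the two sides at ωB97M-V/def2-TZVP//B3LYP-D3(BJ)/def2-SVP in the gas phase. The series closes with a reaction energy of 14.3 kcal/mol in electronic energy between the separate, relaxed molecules of the two sides at ωB97X-D/def2-SVP//B3LYP-D3(BJ)/def2-SVP in the gas phase.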